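At the reactant end of the path, every bond of the two molecules stands as drawn on the left of the arrow in `Cc1cccc[n:9]1.C[CH:1](C)[Br:6]>>Cc1cccc[n+:9]1[CH:1](C)C.[Br-:6]`. The step drawn here, read from left to right, is a Menshutkin-type alkylation of an azine at nitrogen by an alkyl halide. The molecule written first is a six-membered ring with five carbon atoms and one nitrogen atom, and a methyl group stands on a ring carbon next to the nitrogen. That nitrogen is N9; it has two ring neighbours and bears no formal charge. The second molecule has a central carbon, C1, which bears two methyl groups, one hydrogen atom and the bromine atom Br6. On the product side N9 has a third neighbour, C1, and carries a formal positive charge, and Br6 stands alone as a bromide ion with a formal negative charge. The methyl group on the ring, the two methyl groups on C1 and the hydrogen on C1 appear unchanged on both sides of the arrow. One bond forms and one breaks: N9-C1 forms, C1-Br6 breaks. C1 carries Br6 on the left of the arrow and N9 on the right.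

For all that follows, energies are given in electronic energy at B3LYP-D3(BJ)/ma-def2-SVP (with p functions on hydrogen) in a conductor-like polarizable continuum model of acetonitrile, unless something else is named, and a barrier is counted from the complex of the two partners; the geometries were optimised in that medium too. Each of the two bonds is followed by its length and its bond order; the charges are IAO charges and the bond orders are of Wiberg's kind, in the IAO basis. The atoms to watch along the path are N9, C1 and Br6: 1% into the stretch of the path in which the bonds change, the electronic energy at B3LYP-D3(BJ)/ma-def2-SVP (with p functions on hydrogen) in a conductor-like polarizable continuum model of acetonitrile stands at 6.5 kcal/mol above the complex of the two partners; N9-C1 is 2.87 Å long (bond order 0.02), C1-Br6 is 2.17 Å long (0.82).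

Where does the transition state lie? The transition state comes at 43% of the stretch of the path in which the bonds change. The climb to it comes to a barrier of 15.8 kcal/mol in electronic energy above the complex of the two partners at B3LYP-D3(BJ)/ma-def2-SVP (with p functions on hydrogen) in a conductor-like polarizable continuum model of acetonitrile. Beside it stands a barrier of 21.2 kcal/mol in electronic energy above the complex of the two partners at ωB97M-V/def2-TZVP//B3LYP-D3(BJ)/ma-def2-SVP (with p functions on hydrogen) in a conductor-like polarizable continuum model of acetonitrile. How far have the two bonds come at the transition state? Judged by how far the bond changes have come at the transition state, 41% on average (under 40% early, over 60% late), the transition state is central; the per cent of the stretch says where it lies on the way, which is another measure. Which of the two, N9-C1 or C1-Br6, has come further there? At the transition state, C1-Br6 is further along than N9-C1.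

The path has a single stage. Do N9-C1 and C1-Br6 change together or one after the other? Along the path C1-Br6 changes before N9-C1. At what points of the stretch does each bond reach its halfway mark? C1-Br6 is half changed at 37% of the stretch of the path in which the bonds change, and N9-C1 is half changed at 64% of that stretch.

The atoms to look at next are again N9, C1 and Br6: 76% into the stretch of the path in which the bonds change, the electronic energy at B3LYP-D3(BJ)/ma-def2-SVP (with p functions on hydrogen) in a conductor-like polarizable continuum model of acetonitrile stands at 6.0 kcal/mol above the complex of the two partners; N9-C1 is 1.99 Å long (bond order 0.60), C1-Br6 is 3.03 Å long (0.06). The point at 76% of that stretch is not the path's end: its energy stands 28.1 kcal/mol above the minimum at the product end of the path. The calculation then puts a reaction energy in electronic energy between the minima at the two ends of the path at B3LYP-D3(BJ)/ma-def2-SVP (with p functions on hydrogen) in a conductor-like polarizable continuum model of acetonitrile that comes to -22.1 kcal/mol.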